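`O=[c:4]1[o:2][n:9][c:7](-[c:6]2ccc(-c3ncco3)nc2)[o:5]1>>O=[C:4]=[O:2].c1coc(-c2cc[c:6]([N:9]=[C:7]=[O:5])cn2)n1`

`COc1ccc(-c2cc[c:6](-[c:7]3[n:9][o:2][c:4](=O)[o:5]3)cn2)cc1>>COc1ccc(-c2cc[c:6]([N:9]=[C:7]=[O:5])cn2)cc1.O=[C:4]=[O:2]`

One class holds both reactions shown: taken from left to right as drawn, either one is a loss of carbon dioxide from a dioxazolone to an isocyanate (the Lossen type).

Both reactions start from the same core: a single molecule with a five-membered dioxazolone ring joined by one bond to a pyridine ring. In the dioxazolone, C4 carries the carbonyl oxygen outside the ring and is bonded to O2 and O5; O2 is bonded to N9, and C7 closes the ring between N9 and O5. C7 also holds the pyridine ring, through its bond to C6. The right-hand side of both reactions has two molecules: carbon dioxide, and a pyridine ring bearing an isocyanate group. The carbon dioxide is made up of C4, O2 and the carbonyl oxygen. The isocyanate group is made up of N9, C7 and O5, and it is attached to C6 through N9. Three bonds of the left-hand side are gone: C6-C7, N9-O2 and C4-O5. One bond is new: C6-N9. C7-O5 rises to a double bond, and so does O2-C4. The one group that is changed is the substituent on the pyridine ring: an oxazole ring in the oxazol-2-yl member, a methoxy-bearing benzene ring in the 4-methoxyphenyl member. On both sides of each reaction, it stands on the pyridine carbon para to C6, next to the pyridine nitrogen. That puts it further off, on none of the atoms whose bonds change and next to none of them.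

The four numbers rest on the structures optimised at B3LYP-D3(BJ)/def2-SVP; only the level changes; the reaction energies stay electronic and in the gas phase; which member has the lower, that is the more negative, reaction energy is said only for differences above 1.0 kcal/mol; one definition serves both members: right-hand side less left-hand side, taken between the separate, relaxed molecules of the two sides.

The oxazol-2-yl member's reaction energy at B3LYP/def2-SVP amounts to -45.5 kcal/mol, the 4-methoxyphenyl member's to -44.2 kcal/mol; the difference comes to 1.3 kcal/mol, and the lower value belongs to the oxazol-2-yl member.

At B3LYP-D3(BJ)/def2-SVP, -42.0 kcal/mol is computed as the reaction energy of the oxazol-2-yl member, -40.7 kcal/mol as that of the 4-methoxyphenyl member; the difference comes to 1.3 kcal/mol, and the lower value belongs to the oxazol-2-yl member.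

Run the 4-methoxyphenyl member's reaction forwards and the oxazol-2-yl member's backwards, on paper: the energy of that exchange is the 4-methoxyphenyl member's reaction energy less the oxazol-2-yl member's.

The oxazol-2-yl member's reaction energy shifts by +3.5 kcal/mol between B3LYP/def2-SVP and B3LYP-D3(BJ)/def2-SVP; the 4-methoxyphenyl member's shifts by +3.5 kcal/mol; the difference is +1.3 kcal/mol both times: unchanged to the tenth.

Within the class (269 counted pairs from 190 reactions), signs aside, the median is 3.5 kcal/mol for a reaction energy's shift and 0.1 kcal/mol for a difference's change, and 0.3 kcal/mol bounds the change in eight pairs out of ten; for the 106 pairs that can be ranked at B3LYP/def2-SVP, the ranking at B3LYP-D3(BJ)/def2-SVP is the same in 96, reversed in none and too close to call in 10; this pair is part of that count.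

If the pair is a new one of this class, take the difference as it stands at B3LYP/def2-SVP and use that value at B3LYP-D3(BJ)/def2-SVP: eight pairs out of ten stay within 0.3 kcal/mol; in 96 of the 106 ranked pairs the lower member stays the same; single reaction energies are shifted at least twice as much, 3.5 kcal/mol against 0.1 kcal/mol in the median; whether either level is right in itself, these counts do not say.

The rule holds exactly here: the difference is the same to the tenth at both settings; the oxazol-2-yl member stays the lower member, at B3LYP/def2-SVP and at B3LYP-D3(BJ)/def2-SVP.

How often such an estimate holds was counted on some computed cases of the class; for further cases it may hold less often.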